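In `CC[C:9](=[C:3]=[O:1])[C:6](C)=[O:10].C[C:8]#[CH:5]>>CC[c:9]1[c:3](=[O:1])[cH:5][c:8](C)[o:10][c:6]1C`, an ethyl group and an acetyl group sit on C9 of the oxoketene, and a methyl group sits on C8 of the alkyne. The step drawn here, read from left to right, is a [4+2] cycloaddition of an alpha-oxoketene with an alkyne to a 4H-pyran-4-one.

The oxoketene `CC[C:9](=[C:3]=[O:1])[C:6](C)=[O:10]` has a central ketene carbon, C3, joined by double bonds to O1 and to C9. C9 bears two substituents: the ethyl group and C6, the carbonyl carbon of the acetyl group. C6 carries a methyl group and the ketone oxygen O10. The atoms O10, C6, C9 and C3 make a chain of four, with a double bond at each end and the single bond C6-C9 in the middle. Neither C6 nor C9 bears a hydrogen. The alkyne `[CH:5]#[C:8]C` is propyne, and its triple bond C8-C5 joins C8, which bears the methyl group, to the terminal carbon C5, which bears a hydrogen. Two bonds form, each between an end of the chain and an end of the alkyne: O10-C8 joins the ketone oxygen to the methyl-bearing carbon, and C3-C5 joins the ketene carbon to the hydrogen-bearing carbon. Among the bonds present from the start, O10-C6 drops to a single bond, C9-C3 drops to a single bond, C6-C9 rises to a double bond, and C8-C5 drops to a double bond. The product `CC[c:9]1[c:6](C)[o:10][c:8](C)[cH:5][c:3]1=[O:1]` holds a new six-membered ring of five carbons and one oxygen: O10 is the ring oxygen between C6 and C8, C6 and C8 each carry a methyl group, C9 carries the ethyl group, C5 carries its hydrogen, and C3 carries the carbonyl oxygen O1.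

Counted from the separated molecules: electronic energies, gas phase, geometries from B3LYP-D3(BJ)/def2-SVP throughout. This step's barrier is 23.7 kcal/mol at M06-2X/def2-TZVP and 22.6 kcal/mol at ωB97M-V/def2-TZVP: it moves by -1.1 kcal/mol. For that change the class's median is -1.0 kcal/mol over 127 steps computed alike; eight of ten lie between -1.6 kcal/mol and -0.3 kcal/mol; this step lies inside that span. The barrier at M06-2X/def2-TZVP with the class's median added came within 0.7 kcal/mol of the barrier at ωB97M-V/def2-TZVP in eight of ten or more of these steps: allow for as much on a next step of the class. On this step itself 23.7 kcal/mol with the median added gives 22.7 kcal/mol, 0.1 kcal/mol from the 22.6 kcal/mol at ωB97M-V/def2-TZVP: within that allowance; taken as it is, the barrier at M06-2X/def2-TZVP misses that at ωB97M-V/def2-TZVP by 1.1 kcal/mol; this step is itself among the 127 steps counted.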